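Let us start with what the drawing gives us. The azide `N#Cc1cccc([N:6]=[N+:3]=[N-:1])c1` carries a 3-cyanophenyl ring on N6, and the ring's cyano group stands meta to that attachment point. The alkene `[CH2:8]=[C:4](C#N)C#N` carries two cyano groups on C4, while C8 is a bare methylene end. We write the whole step as `N#Cc1cccc([N:6]=[N+:3]=[N-:1])c1.N#C[C:4](C#N)=[CH2:8]>>N#Cc1cccc([N:6]2[N:3]=[N:1][CH2:8][C:4]2(C#N)C#N)c1`. Two bonds form, N6-C4 and N1-C8, and N3 stands between N6 and N1 and takes no new bond. The product `N#Cc1cccc(N2N=NCC2(C#N)C#N)c1` has a ring of five atoms.

Now the one change. The second member keeps the alkene and replaces the 3-cyanophenyl group by ethyl, giving `CC[N:6]=[N+:3]=[N-:1]`. The varied group sits on N6 itself, an atom that gets a new bond to C4.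

What should that do? The forecaster reasoned that electrons should flow from the azide into the alkene. An ethyl group would then make N6 a better nucleophile and should bring the barrier down. The aryl ring should spread density from N6 into the ring, and its meta cyano group should withdraw more by induction. The forecaster expected the ethyl member to have the lower barrier, by a clear gap.

The setting, unless another is named: electronic energy, ωB97M-V/def2-TZVP//B3LYP-D3(BJ)/def2-SVP, the gas phase, with a barrier measured from the separated molecules. The blind forecast that the ethyl member would have the lower barrier holds: the barrier in electronic energy above the separated molecules at ωB97M-V/def2-TZVP//B3LYP-D3(BJ)/def2-SVP in the gas phase for the ethyl member, 15.9 kcal/mol, is lower than that for the 3-cyanophenyl member, 18.7 kcal/mol. On the size of the separation, the blind forecast of 3.0 kcal/mol for the gap by which the ethyl member would lie below the other, both barriers taken in electronic energy above the separated molecules at ωB97M-V/def2-TZVP//B3LYP-D3(BJ)/def2-SVP in the gas phase, came out 0.2 kcal/mol too large, which counts as a hit. For the gap itself, the barrier in electronic energy above the separated molecules at ωB97M-V/def2-TZVP//B3LYP-D3(BJ)/def2-SVP in the gas phase of the 3-cyanophenyl member lies 2.8 kcal/mol above that of the ethyl member.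

Let us look at each transition state in turn. In both members the reacting atoms form a ring of five atoms there. Charges are IAO charges and bond orders are Wiberg bond orders in the IAO basis, at B3LYP-D3(BJ)/def2-SVP. The varied group stands on N6. The bond to ask about next is N6-C4. N6-C4 at the transition state of the 3-cyanophenyl member, 2.31 Å, is longer than that bond at the transition state of the ethyl member, 2.26 Å. Now we turn to the other new bond, N1-C8, and to the charges on the atoms around it. The two members are about the same in the N1-C8 distance, the charge on N6, the charge on C4 and the charge on C8, all at the transition state.

Within each member, we set the two new bonds beside each other. The ethyl member shows 2.26 Å for N6-C4 and 1.89 Å for N1-C8 at the transition state of the ethyl member, and at the transition state of the ethyl member, N1-C8 is further along than N6-C4. The 3-cyanophenyl member shows 2.31 Å for N6-C4 and 1.88 Å for N1-C8 at the transition state of the 3-cyanophenyl member, and at the transition state of the 3-cyanophenyl member, N1-C8 is further along than N6-C4. Along the path as a whole, the transition state is early in both members.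

One reacting atom remains to compare, the terminal nitrogen N1. The charge on N1 at the transition state of the ethyl member, -0.15 e, is more negative than that at the transition state of the 3-cyanophenyl member, -0.12 e.

Where does the step end? The reaction energy in electronic energy between the separate, relaxed molecules of the two sides at ωB97M-V/def2-TZVP//B3LYP-D3(BJ)/def2-SVP in the gas phase for the ethyl member, -24.1 kcal/mol, is lower than that for the 3-cyanophenyl member, -19.6 kcal/mol.

Let us take one more look at the two barriers, now with the energy taken at the level used for the geometries. The barrier in electronic energy above the separated molecules at B3LYP-D3(BJ)/def2-SVP in the gas phase for the 3-cyanophenyl member, 11.7 kcal/mol, is higher than that for the ethyl member, 9.8 kcal/mol.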